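Look at the step on the board: `[CH:9]([CH2:3][O:2][C:8]1[C@]([C@H]2CCC([C@H]([C@@]2(C[CH:6]=1)C)C/C=C1/C(OC[C@H]1O)=O)=C)(C=O)C)=[CH2:7]>>[C@H]1(COC(=O)/C1=C/C[C@@H]1C(CC[C@H]2[C@]1(C[C@H:6]([CH2:7][CH:9]=[CH2:3])[C:8]([C@@]2(C)C=O)=[O:2])C)=C)O`. The forecaster reasoned that the carbonyl forming at C8 should be a strong gain, and that the step should give off energy. It reasoned that this would keep the transition state somewhat reactant-like.

What can you read off the drawing yourself? In the reactant, O2 links C8 to C3, a double bond joins C8 and C6, and another joins C9 and C7. In the product, C7 is bonded to C6, O2 is a ketone oxygen on C8, and a double bond joins C9 and C3. So C7-C6 forms and C3-O2 breaks, O2-C8 rises to a double bond and C8-C6 becomes single, C9-C3 turns into a double bond and C7-C9 drops to a single bond. As drawn, the step is a Claisen shift of an allyl enol ether.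

What should the substituents do? The forecaster reasoned that the alkyl groups at C8 and C6 should enrich the enol ether in electrons. It reasoned that this should slightly stabilise a polarised transition state. The forecaster argued that the quaternary carbon bearing the formyl group should withdraw electrons inductively, and that this should help the cleavage on the oxygen side a little. The forecaster expected the methyl groups to obstruct delivery of the allyl group to C6, and it judged that this would offset part of the electronic gain. Bond formation at the substituted carbon C6 should also cost a little more than at an unsubstituted terminus.

What does that add up to? The forecaster reasoned from the parent reaction and expected a barrier slightly beneath the parent's. And the geometry? The forecaster expected C3-O2 to be considerably stretched at the saddle point, while C7-C6 should be long.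

Turn now to the calculation. A neural network potential named OrbMol v2 gave the energies and coordinates. Gas-phase electronic energy is meant, measured from the reactant-side minimum.

Between the two sides of the step lies a -13.5 kcal/mol reaction energy, between the path's two minima. How high is the climb? The computation shows a 32.9 kcal/mol barrier. The blind guess of 28.0 kcal/mol for the barrier lies 4.9 kcal/mol under the calculated value. The path was traced from one starting conformer.

Now look inside the saddle point, bond by bond. GFN2-xTB provided the bond orders, of Wiberg's kind. For the two bonds that form and break, you see a bond order of 0.33 for C7-C6 at the saddle point and a bond order of 0.44 for C3-O2. In the enol unit, the saddle point carries a bond order of 1.37 for O2-C8 and a bond order of 1.44 for C8-C6. In the allyl unit, you read a bond order of 1.38 for C9-C3 and a bond order of 1.54 for C7-C9.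

What about the distances? Take the breaking bond, with the reactant showing C3-O2 measuring 1.42 Å at the start of the path and the saddle point showing C3-O2 measuring 1.90 Å in the transition state. The guess of 1.98 Å for C3-O2 is 0.08 Å longer than the calculated value.

And the forming bond? Here you compare C7-C6 measuring 2.22 Å at the saddle point with C7-C6 of length 1.54 Å at the product end of the path. The blind forecast of 2.32 Å for C7-C6 in the transition structure is 0.10 Å longer than the calculated value. The potential was trained to match ωB97M-V/def2-TZVPD. The energy of the saddle point was lowered by three tenths of a kcal/mol, to agree with DFT on steps of this kind.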